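I start with the ring in which the bonds change, and I write the step down so I can read it: `CC[c:6]1o[cH:1][cH:2][cH:9]1.N#Cc1cccc([CH:3]=[O:5])c1>>CC[C@:6]12O[C@H:1]([CH:2]=[CH:9]1)[C@@H:3](c1cccc(C#N)c1)[O:5]2`. At the saddle point the reacting atoms form a ring of six: C1, C2, C9, C6, O5 and C3. The transition state is exo. As drawn, from left to right, this step is a hetero-Diels-Alder reaction of a diene with a heterodienophile.

Now I read the drawing. C6 carries the ethyl group and C1 carries a hydrogen, and both stand next to the ring oxygen of the furan. C3 is the aldehyde carbon and O5 is its oxygen. Two bonds form: C1-C3 and C6-O5. So the two aldehyde atoms bridge the two carbons next to the ring oxygen. C3-O5 drops to a single bond. C1-C2 and C9-C6 drop to single bonds. C2-C9 rises to a double bond. I check the product atom by atom. C6 holds the ethyl group, the ring oxygen, O5 and C9. C1 holds its hydrogen, the ring oxygen, C2 and C3. The cyano group stays as it is.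

The saddle point and the minima on both sides were optimised at B3LYP-D3(BJ)/def2-SVP. Every other level here is a single point on those structures. How high is the barrier? What is the reaction energy? How far do these two numbers differ from level to level?

I fix the terms now: the level is B3LYP-D3(BJ)/def2-SVP in the gas phase, the energies are given in electronic energy and a barrier is counted from the separated molecules, unless something else is named. The calculation gives a 20.3 kcal/mol barrier at B3LYP-D3(BJ)/def2-SVP in the gas phase, in electronic energy, above the separated molecules. The step carries a reaction energy of 5.9 kcal/mol at B3LYP-D3(BJ)/def2-SVP in the gas phase, in electronic energy, between the separate, relaxed molecules of the two sides.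

I take the basis set next and change nothing else. Now I read a 23.6 kcal/mol barrier at B3LYP-D3(BJ)/def2-TZVP//B3LYP-D3(BJ)/def2-SVP in the gas phase, in electronic energy, above the separated molecules. Beside it I write a reaction energy of 10.1 kcal/mol at B3LYP-D3(BJ)/def2-TZVP//B3LYP-D3(BJ)/def2-SVP in the gas phase, in electronic energy, between the separate, relaxed molecules of the two sides. From B3LYP-D3(BJ)/def2-SVP to B3LYP-D3(BJ)/def2-TZVP//B3LYP-D3(BJ)/def2-SVP the barrier, counted from the separated molecules, rises by 3.3 kcal/mol; both barriers are in electronic energy in the gas phase.

I stay on that basis set and go through the other functionals, one at a time. The first is PBE0-D3(BJ)/def2-TZVP. I note an 18.3 kcal/mol barrier at PBE0-D3(BJ)/def2-TZVP//B3LYP-D3(BJ)/def2-SVP in the gas phase, in electronic energy, above the separated molecules. The step then carries a reaction energy of 0.6 kcal/mol at PBE0-D3(BJ)/def2-TZVP//B3LYP-D3(BJ)/def2-SVP in the gas phase, in electronic energy, between the separate, relaxed molecules of the two sides. From B3LYP-D3(BJ)/def2-SVP to PBE0-D3(BJ)/def2-TZVP//B3LYP-D3(BJ)/def2-SVP the barrier, counted from the separated molecules, falls by 2.0 kcal/mol; both barriers are in electronic energy in the gas phase.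

The second is ωB97M-V/def2-TZVP. I write down a 20.5 kcal/mol barrier at ωB97M-V/def2-TZVP//B3LYP-D3(BJ)/def2-SVP in the gas phase, in electronic energy, above the separated molecules. Its partner is a reaction energy of 0.1 kcal/mol at ωB97M-V/def2-TZVP//B3LYP-D3(BJ)/def2-SVP in the gas phase, in electronic energy, between the separate, relaxed molecules of the two sides. From B3LYP-D3(BJ)/def2-SVP to ωB97M-V/def2-TZVP//B3LYP-D3(BJ)/def2-SVP the barrier, counted from the separated molecules, moves by 0.2 kcal/mol: the two values count as about the same; both barriers are in electronic energy in the gas phase.

The third is ωB97X-D/def2-TZVP. I note a 23.6 kcal/mol barrier at ωB97X-D/def2-TZVP//B3LYP-D3(BJ)/def2-SVP in the gas phase, in electronic energy, above the separated molecules. Beside it stands a reaction energy of 4.6 kcal/mol at ωB97X-D/def2-TZVP//B3LYP-D3(BJ)/def2-SVP in the gas phase, in electronic energy, between the separate, relaxed molecules of the two sides. From B3LYP-D3(BJ)/def2-SVP to ωB97X-D/def2-TZVP//B3LYP-D3(BJ)/def2-SVP the barrier, counted from the separated molecules, rises by 3.3 kcal/mol; both barriers are in electronic energy in the gas phase.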